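In `Brc1ccc([C@@H:9]([CH:7]=[CH2:8])[S:6][C:4]#[N:1])cc1>>Brc1ccc(/[CH:9]=[CH:7]/[CH2:8][N:1]=[C:4]=[S:6])cc1`, N1-C8 has to be made and S6-C9 has to be broken. The step drawn here, read from left to right, is a [3,3]-sigmatropic rearrangement of an allylic cyanate or thiocyanate to an isocyanate or isothiocyanate. The reactant is an allylic thiocyanate. Its carbon C9 carries one hydrogen, the sulfur S6, a para-bromophenyl ring and a vinyl group made up of C7 and C8. C9 is a stereocentre, drawn with a single configuration. S6 links C9 to C4, and C4 is triple-bonded to N1, a terminal nitrogen with no other partner. C8 is the terminal methylene carbon of the vinyl group. The product is an allylic isothiocyanate, in which N1 is bonded to C8 and C4 stands between N1 and S6 with a double bond to each. N1-C4, a triple bond in the reactant, is a double bond in the product, and C4-S6 rises to a double bond. C7-C8 drops to a single bond, and C9-C7 rises to a double bond, drawn trans, with the aryl ring on C9 and the methylene carbon C8 on C7. C9 is no longer a stereocentre. At the saddle point the reacting atoms form a ring of six atoms. A barrier is counted from the reactant at its lowest located minimum; every barrier here is an electronic energy at B3LYP-D3(BJ)/def2-SVP; every structure stays as optimised in the gas phase; a solvent model changes the energy alone. For this step a barrier of 10.8 kcal/mol in a conductor-like polarizable continuum model of acetonitrile stands beside one of 9.6 kcal/mol in the SMD (solvation model based on density) continuum model of acetonitrile, a shift of -1.2 kcal/mol with the change of model. Looking at all 384 counted steps of this class, the shifts centre on a median of -0.7 kcal/mol, with eight of ten inside -1.3 kcal/mol to -0.3 kcal/mol; this step, itself counted, lies within that span. If a further step of this class is in question, the barrier in the conductor-like model of acetonitrile less 0.7 kcal/mol serves as the estimate of the one in the SMD model of acetonitrile; the margin on that is 0.6 kcal/mol, the farthest that the span runs from its median; the margin speaks of the shift alone and leaves open whether either model is right; with 0.6 kcal/mol of margin on 0.7 kcal/mol, eight cases of ten share the sign of the shift, while its size runs from -1.3 kcal/mol to -0.3 kcal/mol. With this step's own numbers the rule reads 10.8 kcal/mol less 0.7 kcal/mol, or 10.1 kcal/mol; computed in the SMD model of acetonitrile, the barrier is 9.6 kcal/mol, and that leaves 0.5 kcal/mol, inside the margin; with nothing taken off the gap would be 1.2 kcal/mol. On the same geometries the more reliable ωB97M-V/def2-TZVP puts this step's gas-phase barrier 10.6 kcal/mol higher than B3LYP-D3(BJ)/def2-SVP does.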